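Both reactions start from the same alkene, `O=C1C=CC(=O)N1C[CH:7]=[CH2:1]`, a five-membered imide ring with an allyl chain on nitrogen. Its terminal double bond is C1-C7. The bond changes are the same too, as drawn for the methyl member: `O=C1C=CC(=O)N1C[CH:7]=[CH2:1].C[C:8](=[O:6])[O:5][OH:9]>>O=C1C=CC(=O)N1C[C@@H:7]1[CH2:1][O:9]1.C[C:8]([OH:6])=[O:5]`. C1-O9 and C7-O9 form, O9-O5 breaks, O9-H9 breaks, H9-O6 forms, C1-C7 and C8-O6 drop to single bonds, and C8-O5 rises to a double bond.

What differs is one group on C8, the carbonyl carbon of the oxidant: methyl in `C[C:8](=[O:6])[O:5][OH:9]`, trifluoromethyl in `[O:6]=[C:8]([O:5][OH:9])C(F)(F)F`. As drawn, C8 keeps its three neighbours, and two of them are reacting atoms: O5 loses O9 and O6 takes up H9. The group therefore sits on an atom next to the reacting oxygens. How high is the barrier with each group? And which of the bonds around O9 and H9 shift with a change on C8?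

The barrier comes first. Unless something else is named, an energy here is an electronic energy at ωB97M-V/def2-TZVP on geometries from B3LYP-D3(BJ)/def2-SVP in the gas phase and a barrier is counted from the separated molecules. In the calculation, going from the trifluoromethyl member to the methyl member raises the barrier in electronic energy above the separated molecules at ωB97M-V/def2-TZVP//B3LYP-D3(BJ)/def2-SVP in the gas phase by 5.7 kcal/mol, from 19.0 kcal/mol to 24.7 kcal/mol.

Now the two transition states. Charges are IAO charges and bond orders are Wiberg bond orders in the IAO basis, at B3LYP-D3(BJ)/def2-SVP. The transition state is early in both members.

Start at O6, the neighbour of C8 that takes up H9: how far has H9-O6 come? The share of its change in bond order that H9-O6 has made at the transition state of the trifluoromethyl member, 11%, is smaller than that at the transition state of the methyl member, 17%. The other side of that transfer is O9-H9: the share of its change in bond order that O9-H9 has made at the transition state of the trifluoromethyl member, 8%, is smaller than that at the transition state of the methyl member, 15%. H9-O6 and O9-H9 are about equally far along at the transition state of the methyl member.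

What about the oxygen on its way to the alkene? The share of its change in bond order that C7-O9 has made at the transition state of the methyl member, 33%, is larger than that at the transition state of the trifluoromethyl member, 27%. At the transition state of the methyl member, C1-O9 and C7-O9 are about equally far along. For the remaining bonds and atoms, the two members are about the same in the share of its change in bond order that C1-O9 has made, the share of its change in bond order that O9-O5 has made, the charge on C1, the charge on C7, the charge on O9 and the charge on H9, all at the transition state.

Does the move of the hydrogen keep pace with the move of the oxygen inside each member? At the transition state of the trifluoromethyl member, H9-O6 is less advanced than C7-O9, and at the transition state of the methyl member, H9-O6 is less advanced than C7-O9.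

Computed for the whole step, the reaction energy in electronic energy between the separate, relaxed molecules of the two sides at ωB97M-V/def2-TZVP//B3LYP-D3(BJ)/def2-SVP in the gas phase for the methyl member, -49.9 kcal/mol, is higher than that for the trifluoromethyl member, -53.3 kcal/mol.

Now the two oxygens bonded to C8. The charge on O5 at the transition state of the methyl member, -0.36 e, is more negative than that at the transition state of the trifluoromethyl member, -0.33 e, and the charge on O6 at the transition state of the methyl member, -0.50 e, is more negative than that at the transition state of the trifluoromethyl member, -0.46 e.

Does the charge on O6 go along with the barrier here?

In this pair the lower barrier in electronic energy above the separated molecules at ωB97M-V/def2-TZVP//B3LYP-D3(BJ)/def2-SVP in the gas phase goes with the less negative charge on O6 at the transition state.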